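Let us read the bonds that change straight off the drawing.

`CC(=O)N(C)[C:9]([CH2:2][O:5][CH:3]=[CH2:1])=[CH2:8]>>CC(=O)N(C)[C:9](=[CH2:2])[CH2:8][CH2:1][CH:3]=[O:5]`

On the left we have an allyl vinyl ether whose allyl part carries an N-methylacetamide group on its central carbon. On the right stands an aldehyde with an enamide at the other end of the chain. One bond forms, C1-C8, and one bond breaks, O5-C2. The reacting atoms form a ring of six atoms at the transition state, a chair.

The Wiberg bond orders (IAO basis, at B3LYP-D3(BJ)/def2-SVP) of the bonds that change, each at the reactant end of the path, at the transition state and at the product end: C1-C8 0.00, 0.28, 0.98; O5-C2 0.93, 0.46, 0.00; C3-O5 1.05, 1.35, 1.92; C2-C9 1.00, 1.33, 1.87; C1-C3 1.89, 1.57, 1.00; C9-C8 1.83, 1.50, 1.01.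

The ether oxygen O5 sits between the vinyl group and the allylic methylene C2, while C1 and C8 are the two terminal methylene carbons of the two double bonds; at the transition state O5-C2, which breaks, has gone through 51% of its change in bond order, the most among the bonds that form or break, and C1-C8, which forms, through 29%, the least.

The synchronicity at the transition state is 0.72: it is counted only over the bonds that form or break (C1-C8 and O5-C2), not over those that only change their order, and 1 would mean that all of them have gone through the same share of their change in bond order.

In the mode that belongs to the single imaginary frequency of 451i cm-1 at the transition state, O5-C2 has the largest share of the stretching of the two forming and breaking bonds: 58%.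

Again reactant end, transition state, product end of the path: the labelled atoms' IAO charges, at B3LYP-D3(BJ)/def2-SVP, in e: C1 -0.36, -0.32, -0.28; C3 0.07, 0.12, 0.27; O5 -0.34, -0.43, -0.38; C2 -0.05, -0.15, -0.34; C9 0.07, 0.08, 0.12; C8 -0.32, -0.22, -0.24.

We look now at C8, the terminal methylene of the double bond whose other carbon, C9, bears the amide nitrogen. In the calculation, on the way to the transition state C8 has become more positive by 0.10 e: the largest such shift among the labelled atoms.

Two of the changing bonds end at this same methylene carbon, one to the vinyl terminus and one to C9.

Reactant end of the path, transition state, product end: in that order, the sum of the Wiberg orders of the changing bonds that end at one atom: C8 (C1-C8 and C9-C8): 1.83, 1.78, 1.99, the transition state's neither the lowest nor the highest of the three by as much as 0.10.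

For the passage of this allyl vinyl ether through the chair, the calculation gives a barrier of 33.9 kcal/mol in electronic energy above the reactant at its lowest located minimum at ωB97M-V/def2-TZVP//B3LYP-D3(BJ)/def2-SVP in the gas phase.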